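Reading the groups off `CC(=O)[C@@]1(C)C[C@:8]2(C)[N:6]=[N:2][C@H:1]1[N:3]=[N:4]2>>CC(=O)[C@@]1(C)C[C:8](C)=[N:6][N:2]=[CH:1]1.[N:3]#[N:4]` as drawn: C8 carries a methyl group and has a methylene as its carbon neighbour in the ring. C1 carries one hydrogen, and its carbon neighbour is a quaternary ring carbon bearing a methyl group and an acetyl group.

As drawn, from left to right, this step is a retro-Diels-Alder loss of dinitrogen from the bicyclic adduct of an azine and an alkene.

Note the shape of the reactant: it's a cage with two bridgehead carbons, C1 and C8, joined by three bridges of two atoms each. One bridge is N2 and N6, doubly bonded to each other, with N2 on C1 and N6 on C8. The second is N3 and N4, also doubly bonded to each other, with N3 on C1 and N4 on C8. The third is the carbon bridge, with the quaternary carbon on C1 and the methylene on C8. Any two bridges make a six-membered ring, so the cage holds three such rings. The two bridgeheads differ, one bearing hydrogen and the other methyl, and the carbon bridge is unsymmetrical too.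

Now the bond changes. Two bonds break: C8-N4 and N3-C1. That frees the N3 and N4 bridge as dinitrogen, and N4-N3 rises to a triple bond. In the remaining nitrogen bridge, N2-N6 drops to a single bond, while C8-N6 rises to a double bond and C1-N2 rises to a double bond. The acetyl group takes part in none of these changes as drawn.

What's new in the organic product is a single six-membered ring with two carbon-nitrogen double bonds linked through N2-N6. C8 now bears its methyl group on a doubly bonded ring carbon, and C1 its hydrogen on another. Neither carries a stereo mark any more, and the quaternary carbon is the one stereocentre left.

In this class one molecule passes through the saddle point; level, geometries and harmonic frequencies: B3LYP-D3(BJ)/def2-SVP; an ideal gas, 298.15 K, 1 atm; barriers count from the reactant at its lowest located minimum. The Gibbs free energy of activation is the electronic barrier plus the changes in zero-point energy and thermal enthalpy, plus the entropy term, which is minus the temperature times the change in entropy. A correction of -2.2 kcal/mol leads from 9.8 kcal/mol in electronic energy to 7.6 kcal/mol in free energy. The entropy term alone comes to -0.6 kcal/mol: a single molecule keeps its translation and nearly all its rotation on the way to the saddle point. In the 214 reactions counted for this class the median correction is -2.2 kcal/mol, four in five from -2.4 kcal/mol to -1.9 kcal/mol; here it lies inside that range. For a further reaction of the class: its electronic barrier less 2.2 kcal/mol, margin 0.3 kcal/mol: enough in at least four of five counted reactions. Here: 9.8 kcal/mol less 2.2 kcal/mol leaves 7.6 kcal/mol, against 7.6 kcal/mol computed: 0.0 kcal/mol apart, inside the margin.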